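Student: If I quote a barrier for this formyl shift, how does the number depend on the level that I name with it?

Let us begin with the step itself. In `N[C:1](O)([CH:8]=O)[C:2](O)=[O:6]` the carbon C1 bears four groups: an amino group, a hydroxyl group, the formyl carbon C8 and the carboxyl carbon C2. C2 in turn carries a hydroxyl group and the doubly bonded oxygen O6. The product is `N/[C:1](O)=[C:2](\O)[O:6][CH:8]=O`. Here the formyl group sits on O6, so C8-O6 forms and C1-C8 breaks. As drawn, C1-C2 rises to a double bond, and C2-O6 drops to a single bond. The atoms that take part are C1, C2, O6 and C8, and at the saddle point they form a ring of four atoms.

The saddle point and the minima on both sides of it were optimised at B3LYP-D3(BJ)/def2-SVP in the gas phase. Each of the other levels is a single point on those same structures. Two questions are open. How high is the climb for moving a formyl group from carbon to oxygen through such a ring? And how does the answer differ from level to level?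

One convention comes in front of any energy: energies are given in electronic energy at B3LYP-D3(BJ)/def2-SVP in the gas phase, unless something else is named, and a barrier is counted from the minimum at the reactant end of the path.

For the climb, the barrier in electronic energy above the minimum at the reactant end of the path in the gas phase, always with the saddle point and the minima on both sides as optimised at B3LYP-D3(BJ)/def2-SVP, comes to 57.0 kcal/mol at B3LYP-D3(BJ)/def2-SVP, 56.7 kcal/mol at B3LYP/def2-SVP and 58.9 kcal/mol at M06-2X/def2-TZVP.

What about the two ends of the path? At the geometry's own level the step has a reaction energy of 10.9 kcal/mol in electronic energy between the minima at the two ends of the path at B3LYP-D3(BJ)/def2-SVP in the gas phase. Without the dispersion term in the name of the level, the same structures give a reaction energy of 10.0 kcal/mol in electronic energy between the minima at the two ends of the path at B3LYP/def2-SVP//B3LYP-D3(BJ)/def2-SVP in the gas phase. The third level yields a reaction energy of 11.2 kcal/mol in electronic energy between the minima at the two ends of the path at M06-2X/def2-TZVP//B3LYP-D3(BJ)/def2-SVP in the gas phase.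

Now the shifts of the barrier, in the same order of levels. Set against B3LYP-D3(BJ)/def2-SVP, B3LYP/def2-SVP//B3LYP-D3(BJ)/def2-SVP moves the barrier, counted from the minimum at the reactant end of the path, by 0.4 kcal/mol, which counts as about the same, both in electronic energy in the gas phase. Set against B3LYP-D3(BJ)/def2-SVP, M06-2X/def2-TZVP//B3LYP-D3(BJ)/def2-SVP raises the barrier, counted from the minimum at the reactant end of the path, by 1.9 kcal/mol, both in electronic energy in the gas phase.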